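A: The forecaster had the drawn structures and the list of bonds that change, and it saw no number of the calculation. The step as drawn: `CNc1nc(N2CCN(C)CC2)nc(Cl)c1[S@@:7]([CH2:8][CH:2]=[CH2:9])=[O:3]>>CNc1c(c(Cl)nc(N2CCN(CC2)C)n1)[S:7][O:3][CH2:9][CH:2]=[CH2:8]`

B: What can anyone read off those structures?

A: S7 stands on a pyrimidine ring, between the carbon bearing chlorine and the carbon bearing the methylamino group. The ring also carries a methylpiperazine group. In the reactant S7 carries O3 and the allyl group through C8, and C2-C9 is the double bond. C9-O3 forms and C8-S7 breaks. C2-C8 turns into a double bond, while C9-C2 and S7-O3 each drop to a single bond.

B: Name the step.

A: In kind, the step is a [2,3]-sigmatropic shift of an allyl sulfoxide.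

B: What could it reason toward with nothing but that?

A: The forecaster reasoned that the weak allylic carbon-sulfur bond would be paid for as the new carbon-oxygen bond formed. It thought the allyl fragment would carry delocalised character in the transition state. The forecaster judged that the electron-poor chloropyrimidine ring would help a little by making sulfur a better leaving partner.

B: And what would work against that?

A: The forecaster argued that the methylamino hydrogen would keep a weak contact with O3 in the reactant. That contact should weaken as O3 turned toward C9, which would raise the barrier a little. The forecaster inferred one figure for the barrier from these points.

B: And the geometry?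

A: The forecaster expected the product to lie above the reactant, so it pictured a transition state with substantial cleavage of the sulfur-carbon bond. It expected the forming carbon-oxygen bond to be long there.

B: Now the calculation. What stands behind its energies?

A: Both energies and geometries are those of OrbMol v2 (a neural network potential). Barriers count from the starting minimum, in gas-phase electronic energy.

B: How high is the climb?

A: The step faces a barrier that comes to 26.5 kcal/mol. The blind guess of 22.5 kcal/mol for the barrier was 4.0 kcal/mol too low. The path was followed from one starting conformer.

B: What do the bonds look like at the transition state?

A: Wiberg bond orders are those of GFN2-xTB. The calculation gives a bond order of 1.56 for S7-O3 at the saddle, a bond order of 1.49 for C2-C8 and a bond order of 1.46 for C9-C2. For the bonds that break and form, it has a bond order of 0.37 for C8-S7 and a bond order of 0.32 for C9-O3.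

B: Give me the lengths of the breaking bond.

A: They are C8-S7 measuring 1.83 Å at the path's start and C8-S7 measuring 2.43 Å in the transition state. The guess of 2.40 Å for C8-S7 ended up 0.03 Å too short.

B: And the forming bond?

A: Its lengths are C9-O3 measuring 1.44 Å at the path's product end and C9-O3 measuring 2.01 Å at the saddle. The forecast of 2.10 Å for C9-O3 came out 0.09 Å too long. The potential mimics ωB97M-V in def2-TZVPD. A fit to DFT on like steps lowered the energy of the saddle point by three tenths of a kcal/mol. A hydrogen bond that is not drawn joins a hydrogen on nitrogen to O3 at the start and at the saddle point.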